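Notes to self on the ring closure between `C[N-:5][N+:2]#[C:8]C(F)(F)F` and `C[Se][CH:7]=[CH2:9]`, which gives `C[Se][C@H:7]1[N:5](C)[N:2]=[C:8](C(F)(F)F)[CH2:9]1`.

The ring in which the bonds change has five atoms: N5, N2 and C8 come from the first molecule, C7 and C9 from the alkene. Going round: N5, N2, C8, C9, C7, and back to N5. As drawn, N5 carries a methyl group and the negative formal charge, N2 carries the positive one, and C8 carries the trifluoromethyl group. On the alkene side, C7 holds the methylselanyl group and C9 is the plain methylene end.

Two bonds form. C8-C9 forms between the carbon next to the trifluoromethyl group and the methylene end. N5-C7 forms between the methylated nitrogen and the selenium-bearing carbon. Inside the ring, C8-N2 goes from the drawn triple bond to a double bond, and C9-C7 drops to a single bond. The product is a five-membered ring with one stereocentre, at C7.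

Questions to carry along the path. Where do the atoms of the two new bonds stand at the reactant end of the stretch? How high is the top, and where on the stretch does it lie? Do C8-C9 and N5-C7 close side by side, or one after the other? What do both bonds look like at the product end?

Conventions, so that I do not mix things up when I reread this: the level is B3LYP-D3(BJ)/def2-SVP in the gas phase and the energies are given in electronic energy, unless something else is named; a barrier is counted from the complex of the two partners. Also, by bond order is meant the Wiberg bond order in the IAO basis.

Start at the reactant end and look at the two gaps that have to close, carbon to carbon and nitrogen to carbon. In the calculation, 3% into the stretch of the path in which the bonds change, the electronic energy at B3LYP-D3(BJ)/def2-SVP in the gas phase stands at 5.4 kcal/mol above the complex of the two partners; C8-C9 is 2.57 Å long (bond order 0.08), N5-C7 is 2.92 Å long (0.04).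

Next thing to look for is the top of the energy profile. On the location, the transition state comes at 21% of the stretch of the path in which the bonds change. The climb on the path's own surface comes out as a barrier in electronic energy above the complex of the two partners at B3LYP-D3(BJ)/def2-SVP in the gas phase that comes to 7.9 kcal/mol. A single-point check on the same geometries returns a barrier in electronic energy above the complex of the two partners at ωB97M-V/def2-TZVP//B3LYP-D3(BJ)/def2-SVP in the gas phase that comes to 11.5 kcal/mol.

Now the sequence question. Both new bonds sit in the same five-atom ring, and the thing to watch is which pair of atoms is changing its bond order at which part of the stretch. The computed bond orders say that along the path C8-C9 changes before N5-C7.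

That leaves the product end. What to look at there: the two new ring bonds again, their lengths and bond orders, and where the energy has ended up relative to the starting complex. For the optimised path, 99% into the stretch of the path in which the bonds change, the electronic energy at B3LYP-D3(BJ)/def2-SVP in the gas phase stands at 39.1 kcal/mol below the complex of the two partners; C8-C9 is 1.51 Å long (bond order 0.99), N5-C7 is 1.62 Å long (0.90).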